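On one side stands `FC(F)(F)[C:8]#[N+:5][O-:6]`: C8 carries a trifluoromethyl group and a triple bond to N5, and N5 carries O6, with a formal positive charge on N5 and a formal negative charge on O6. On the other side stands `C[C:4]#[C:7]C`, where C4 and C7 share a triple bond and each bears one methyl group. The whole step reads `FC(F)(F)[C:8]#[N+:5][O-:6].C[C:4]#[C:7]C>>C[c:4]1[c:8](C(F)(F)F)[n:5][o:6][c:7]1C`.

As drawn, from left to right, this step is a 1,3-dipolar cycloaddition of a nitrile oxide to an alkyne.

What must change? Two bonds form, C8-C4 and O6-C7, and these close a ring of five atoms: C4, C8, N5, O6 and C7.

How hard should the climb be? The forecaster reasoned that the trifluoromethyl group pulls electron density from the dipole. It reasoned that this should trim the barrier. The two methyl groups should add a little resistance as C4 and C7 bend back toward the forming bonds. The forecaster judged the height of the barrier from the balance of these two effects.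

How much energy should the step release? Turning two pi bonds into two sigma bonds should drive it strongly downhill. The forecaster reasoned that the aromatic ring of the product adds further driving force, and that relief of the high-energy dipole adds more.

Now the climb itself. Here the level is ωB97M-V/def2-TZVP//B3LYP-D3(BJ)/def2-SVP in the gas phase, energies are told in electronic energy and a barrier is measured from the separated molecules, save where something else is named. The saddle point lies at a 14.4 kcal/mol barrier in electronic energy above the separated molecules at ωB97M-V/def2-TZVP//B3LYP-D3(BJ)/def2-SVP in the gas phase. The blind forecast of 14.0 kcal/mol for the barrier in electronic energy above the separated molecules at ωB97M-V/def2-TZVP//B3LYP-D3(BJ)/def2-SVP in the gas phase proved 0.4 kcal/mol too low, which counts as a hit.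

Does that height depend on the method? Keeping the structures of the saddle point and of the minima on both sides as B3LYP-D3(BJ)/def2-SVP gave them, the barrier in electronic energy above the separated molecules in the gas phase is 9.6 kcal/mol at B3LYP-D3(BJ)/def2-SVP, 12.4 kcal/mol at B3LYP-D3(BJ)/def2-TZVP, 10.7 kcal/mol at PBE0-D3(BJ)/def2-SVP, 13.8 kcal/mol at ωB97X-D/def2-SVP and 14.4 kcal/mol at ωB97M-V/def2-TZVP.

Three comparisons with the level of the geometry come next. With B3LYP-D3(BJ)/def2-SVP as the reference, B3LYP-D3(BJ)/def2-TZVP//B3LYP-D3(BJ)/def2-SVP gives a barrier, counted from the separated molecules, that is 2.8 kcal/mol higher, in electronic energy in the gas phase. Likewise, with B3LYP-D3(BJ)/def2-SVP as the reference, PBE0-D3(BJ)/def2-SVP//B3LYP-D3(BJ)/def2-SVP gives a barrier, counted from the separated molecules, that is 1.1 kcal/mol higher, in electronic energy in the gas phase. And with B3LYP-D3(BJ)/def2-SVP as the reference, ωB97X-D/def2-SVP//B3LYP-D3(BJ)/def2-SVP gives a barrier, counted from the separated molecules, that is 4.2 kcal/mol higher, in electronic energy in the gas phase.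

Where does the step lead? The path ends with a reaction energy of -87.3 kcal/mol in electronic energy between the minima at the two ends of the path at ωB97M-V/def2-TZVP//B3LYP-D3(BJ)/def2-SVP in the gas phase. The geometry search itself yields a reaction energy of -80.5 kcal/mol in electronic energy between the minima at the two ends of the path at B3LYP-D3(BJ)/def2-SVP in the gas phase. The separated species show a reaction energy of -90.9 kcal/mol in electronic energy between the separate, relaxed molecules of the two sides at ωB97M-V/def2-TZVP//B3LYP-D3(BJ)/def2-SVP in the gas phase. On the energy of the whole step, the blind forecast of -70.0 kcal/mol for the reaction energy in electronic energy between the separate, relaxed molecules of the two sides at ωB97M-V/def2-TZVP//B3LYP-D3(BJ)/def2-SVP in the gas phase proved 20.9 kcal/mol too high.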